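In `CO/[CH:8]=[CH:6]/[N+](=O)[O-]` a methoxy group sits on C8 and a nitro group on C6, and C6 and C8 share a double bond. Each of these two carbons also carries one hydrogen. In `[CH:5]#[N+:7][NH-:9]` the chain of three heavy atoms runs C5, N7, N9. C5 carries one hydrogen and a triple bond to N7, N7 bears a formal positive charge, and N9 carries one hydrogen and a formal negative charge. Neither end of this chain bears a group beyond its hydrogen.

What do the two molecules make? The reaction as drawn is `[CH:5]#[N+:7][NH-:9].CO/[CH:8]=[CH:6]/[N+](=O)[O-]>>CO[C@H:8]1[NH:9][N:7]=[CH:5][C@@H:6]1[N+](=O)[O-]`.

Which atoms meet? The two ends of the chain go to the two carbons of the double bond. C5 meets C6, the carbon with the nitro group, and N9 meets C8, the carbon with the methoxy group. Two bonds form, C5-C6 and N9-C8, in the same step.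

What does the product look like? It is a ring of five atoms, running C8, N9, N7, C5, C6 and back to C8. C5 and N7 are joined by a double bond there, and C5 keeps its hydrogen. N9 keeps its hydrogen too and has bonds to N7 and C8. C8 holds the methoxy group and C6 the nitro group, and both ring carbons are drawn as stereocentres. The formal charges on N7 and N9 are gone as drawn, and only the nitro group still shows formal charges.

What stands between the two sides? One saddle point does, and at that saddle point C5, N7, N9, C8 and C6 form a ring of five atoms. How high is it?

No structure was relaxed in a solvent: each number there rests on single points at the gas-phase geometries and is set against the gas phase; energies are electronic, at B3LYP-D3(BJ)/def2-SVP, the barrier counted from the complex of the two partners; 0.5 kcal/mol or less counts as about the same. For this step the calculation gives a barrier of 10.0 kcal/mol in the gas phase.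

In acetonitrile the conductor-like model lowers the barrier by 0.3 kcal/mol and SMD lowers it by 0.5 kcal/mol: both count as about the same as in the gas phase. In toluene the conductor-like model lowers the barrier by 0.2 kcal/mol and SMD lowers it by 0.4 kcal/mol: both count as about the same as in the gas phase. Acetonitrile and toluene leave the barrier about where the other does, 0.1 kcal/mol apart, both in the conductor-like model.

Charges are IAO charges. The labelled atoms are C5, N7 and N9 of the three-atom chain and C6 and C8 of the double bond; at them C5-C6 and N9-C8 form, C5-N7 drops to a double bond and C6-C8 drops to a single bond. At the transition state the labelled atoms bear 0.25 e less charge, signs aside, than at the reactant end of the path. Take 100 steps computed alike whose labelled atoms bear over 0.10 e less charge, signs aside, at the transition state: acetonitrile in the conductor-like model lowers the barrier in 31 of them, leaves it about the same in 37 and raises it in 32; this step is among the 37 with about the same barrier; in SMD acetonitrile leaves this step's barrier about the same.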